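`CC(C)O[C:8]1=[CH:6][S:3][C:9](C)(C)[CH:1]=[CH:2]1>>CC(C)O/[C:8]([CH:6]=[S:3])=[CH:2]/[CH:1]=[C:9](C)C`

`CC[C:8]1=[CH:6][S:3][C:9](C)(C)[CH:1]=[CH:2]1>>CC/[C:8]([CH:6]=[S:3])=[CH:2]/[CH:1]=[C:9](C)C`

Taken from left to right as drawn, the one reaction is a six-electron ring opening of a 2H-thiopyran, in which the bond from sulfur to the saturated ring carbon breaks, to an open-chain thiocarbonyl compound with a cis middle double bond and so is the other.

One swap separates the two starting rings: the isopropoxy member has an isopropoxy group on C8, bound through its oxygen, where the ethyl member has an ethyl group. On the left-hand side of each reaction stands a six-membered ring of one sulfur and five carbons. Read round from sulfur, its atoms are S3, C6, C8, C2, C1 and C9. C9 carries two methyl groups and no hydrogen, and the ring double bonds are C8-C6 and C1-C2. On the right-hand side stands an open chain, with the thiocarbonyl group at one end and the two methyl groups on the carbon at the other. The bond S3-C9 is lost. S3-C6 rises to a double bond, C2-C8 rises to a double bond and C9-C1 rises to a double bond. C8-C6 drops to a single bond and C1-C2 drops to a single bond. On both sides, the changed group sits directly on C8, an atom whose bonds change, as C8 is an end of C8-C6 and of C2-C8. C8 is an end of neither new nor lost bonds to sulfur: C6 stands between it and S3.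

Only the medium changes; the reaction energies stay electronic and at B3LYP-D3(BJ)/def2-SVP; either member's reaction energy is a difference between the reactant and the product, each at its lowest located minimum: right-hand side less left-hand side; lower means more negative or less positive, and a lower member is named only where the two differ by more than 1.0 kcal/mol; the structures of reactants and products were optimised once, in the gas phase, and both media use them.

The reaction energies in the gas phase are 12.5 kcal/mol (the isopropoxy member) and 10.5 kcal/mol (the ethyl member): a difference of 2.0 kcal/mol, and the ethyl member lies lower.

The isopropoxy member's reaction energy in a conductor-like polarizable continuum model of toluene amounts to 12.2 kcal/mol, the ethyl member's to 9.6 kcal/mol; the difference comes to 2.6 kcal/mol, and the lower value belongs to the ethyl member.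

Subtracting the isopropoxy member's reaction energy from the ethyl member's gives the energy of a formal exchange: the ethyl member's reaction forwards, the isopropoxy member's backwards.

On going from the gas phase to the conductor-like model of toluene the reaction energy of the isopropoxy member shifts by -0.3 kcal/mol, the one of the ethyl member by -0.9 kcal/mol; with its sign, the difference is -2.0 kcal/mol before and -2.6 kcal/mol after the change, 0.6 kcal/mol apart.

From 205 reactions of this class 222 pairs were formed and counted: one reaction energy shifts by 0.7 kcal/mol and a pair's difference by 0.3 kcal/mol (median sizes); in eight pairs out of ten the difference changes by 0.6 kcal/mol at most; a lower member is named in the gas phase in 181 pairs; in the conductor-like model of toluene that member stays lower in 177, gives way in none, and the call is too close in 4; that count includes this pair.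

Given a further pair from this class, the difference in the conductor-like model of toluene can be put equal to the one in the gas phase, a rule that is off by 0.6 kcal/mol or less eight times out of ten; in 177 of the 181 ranked pairs the lower member stays the same; the 0.3 kcal/mol of a difference compares with 0.7 kcal/mol for a reaction energy on its own: at least double; the 0.6 kcal/mol reflects how the differences scatter, not how accurate the continuum model is.

This pair's own difference changes by 0.6 kcal/mol between the two settings, within the rule's 0.6 kcal/mol; in the gas phase as in the conductor-like model of toluene, the lower reaction energy belongs to the ethyl member.

How often such an estimate holds was counted on some computed cases of the class; for further cases it may hold less often.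

On the same geometries the more reliable ωB97M-V/def2-TZVP gives gas-phase reaction energies of +20.7 kcal/mol for the isopropoxy member and +17.5 kcal/mol for the ethyl member.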